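`C=C1C[C:6](=O)[C:4]1=O.[H][H]`

Four atoms, C4, C6, Ha and Hb, form the ring in which all the bonds of this step change at the saddle point. The reactants are the cyclic diketone `C=C1C[C:6](=O)[C:4]1=O` and molecular hydrogen, `[H][H]`. In the diketone, C4 and C6 are the two neighbouring carbonyl carbons, bonded directly to each other inside a four-membered carbon ring that also carries a methylene group outside the ring. C4-C6 breaks and Hb-Ha breaks, while C4-Hb forms and C6-Ha forms. Each carbonyl carbon thereby takes up one hydrogen atom and becomes an aldehyde carbon, and the carbon ring opens to the chain `C=C(C[CH:6]=O)[CH:4]=O`, a dialdehyde that keeps the methylene group. Two bonds are given up and two are made in the same step.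

The saddle point and the minima on both sides were optimised at B3LYP-D3(BJ)/def2-SVP in the gas phase; every other level enters as a single point on those geometries. How high is the barrier at the level of the geometries? What do the other two levels give for the same structures, and by how much does each differ from the first? As a convention, what follows is electronic energy at B3LYP-D3(BJ)/def2-SVP in the gas phase wherever nothing else is named, with each barrier counted from the separated molecules. For the four-atom exchange the calculation finds a barrier of 56.2 kcal/mol in electronic energy above the separated molecules at B3LYP-D3(BJ)/def2-SVP in the gas phase. The single points at the second level yield a barrier of 58.9 kcal/mol in electronic energy above the separated molecules at B3LYP/def2-SVP//B3LYP-D3(BJ)/def2-SVP in the gas phase. The third level returns a barrier of 62.2 kcal/mol in electronic energy above the separated molecules at M06-2X/def2-TZVP//B3LYP-D3(BJ)/def2-SVP in the gas phase. Now the shifts against the geometry's own level, in the same order: going from B3LYP-D3(BJ)/def2-SVP to B3LYP/def2-SVP//B3LYP-D3(BJ)/def2-SVP, in electronic energy in the gas phase, raises the barrier, counted from the separated molecules, by 2.7 kcal/mol. Likewise, going from B3LYP-D3(BJ)/def2-SVP to M06-2X/def2-TZVP//B3LYP-D3(BJ)/def2-SVP, in electronic energy in the gas phase, raises the barrier, counted from the separated molecules, by 6.0 kcal/mol.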